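In `C[C@@:7]1([CH:5]=O)[CH:4]=[CH:6][CH:9]=[C:1]1Oc1ccccc1>>C[C:7]1=[CH:4][CH:6]=[CH:9][C@:1]1(Oc1ccccc1)[CH:5]=O`, which bonds have to be made and broken, and how high is the barrier to that change?

Good question, so let us take the bonds in turn. The bond C5-C1 has to be made, and the bond C5-C7 has to be broken. The step drawn here, read from left to right, is a [1,5]-sigmatropic shift of an acyl group around a cyclopentadiene ring.

Now read the reactant slowly. Its five-membered carbon ring runs through C7, C4, C6, C9 and C1. C7 is the one saturated ring carbon, and outside the ring it bears a methyl group and a formyl group, whose carbon is C5. With four different groups on it, C7 is a stereocentre. The ring holds two double bonds, C6-C4 and C1-C9, joined through the single bond C9-C6. C4, C6 and C9 each carry one hydrogen, while C1 carries a phenoxy group through its oxygen.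

Next, look at what has to happen to these atoms. The formyl group parts from C7 and attaches through C5 to C1, the ring neighbour of C7 that carries the phenoxy group. C5 keeps its hydrogen and its oxygen, and the benzene ring of the phenoxy group is untouched as drawn. In the same step, the ring bonds rearrange: C7-C4 rises to a double bond, C9-C6 rises to a double bond, C1-C9 drops to a single bond, and C6-C4 drops to a single bond.

What is new in the product, `C[C:7]1=[CH:4][CH:6]=[CH:9][C@@:1]1([CH:5]=O)Oc1ccccc1`, is that C1 is now the saturated ring carbon and the stereocentre, bearing both the phenoxy group and the formyl group, while C7 bears the methyl group as a double-bonded ring carbon.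

The geometries come from B3LYP-D3(BJ)/def2-SVP; the barriers, electronic energies in the gas phase, count from the reactant at its lowest located minimum. This step's barrier is 23.8 kcal/mol at B3LYP-D3(BJ)/def2-SVP and 26.6 kcal/mol at ωB97M-V/def2-TZVP: it moves by +2.8 kcal/mol. Eight of ten of the 60 steps of its class computed alike show a move between 0.0 kcal/mol and +3.2 kcal/mol, with a median of +2.2 kcal/mol: this step lies inside that span. The barrier at B3LYP-D3(BJ)/def2-SVP with the class's median added came within 2.2 kcal/mol of the barrier at ωB97M-V/def2-TZVP in eight of ten or more of these steps: allow for as much on a next step of the class. Tried on this step: 26.0 kcal/mol expected, 26.6 kcal/mol found at ωB97M-V/def2-TZVP: off by 0.6 kcal/mol, inside the allowance.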